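`C[Si](C)(C)[C:3]([CH:2]=[CH2:1])=[CH2:9].FC(F)[CH:5]=[O:8]`

Note to self: read the groups off before anything else. C3 carries the trimethylsilyl group and links the two alkene units. C1 and C9 are bare methylene ends, and C2 bears one hydrogen. C5 is the aldehyde carbon, bonded to the difluoromethyl group and double-bonded to O8. The whole thing as drawn is `C[Si](C)(C)[C:3]([CH:2]=[CH2:1])=[CH2:9].FC(F)[CH:5]=[O:8]>>C[Si](C)(C)[C:3]1=[CH:2][CH2:1][O:8][C@@H:5](C(F)F)[CH2:9]1`.

The step drawn here, read from left to right, is a hetero-Diels-Alder reaction of a diene with a heterodienophile.

The new bonds are C9-C5 and C1-O8, so two bonds form. C3-C2 rises to a double bond, while C9-C3, C2-C1 and C5-O8 each drop to a single bond. The product's ring has six atoms. The path studied here goes through the exo transition state, with the difluoromethyl group as the reference group.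

Now the forecast, barrier side. The forecaster reasoned that the two fluorines would make C5 very electrophilic. It reasoned that the carbonyl antibonding orbital would sit lower and closer to the occupied diene orbital. The barrier should then come out distinctly lower than for a simple aldehyde. The forecaster expected the silyl group at C3 to be a weak donor that would slightly raise that occupied orbital.

Energy side of the forecast. The forecaster expected a clearly downhill reaction, since a carbonyl pi bond and an alkene pi bond would be traded for two sigma bonds. It reasoned that the strong carbonyl pi bond would leave the reaction less downhill than an all-carbon cycloaddition. It thought that the fluorinated aldehyde would give up its carbonyl more willingly, which should keep the energy release solid.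

Time for the calculation. Here the level is ωB97M-V/def2-TZVP//B3LYP-D3(BJ)/def2-SVP in the gas phase, energies are told in electronic energy and a barrier is measured from the separated molecules, save where something else is named. The saddle point sits at a barrier of 18.4 kcal/mol at ωB97M-V/def2-TZVP//B3LYP-D3(BJ)/def2-SVP in the gas phase, in electronic energy, above the separated molecules. On the height of the climb, the blind forecast of 19.0 kcal/mol for the barrier in electronic energy above the separated molecules at ωB97M-V/def2-TZVP//B3LYP-D3(BJ)/def2-SVP in the gas phase proved 0.6 kcal/mol too high, which counts as a hit.

Now the level of theory. One set of structures, the saddle point and the minima on both sides as optimised at B3LYP-D3(BJ)/def2-SVP, gives a barrier in electronic energy above the separated molecules in the gas phase of 11.3 kcal/mol at B3LYP-D3(BJ)/def2-SVP, 10.7 kcal/mol at B3LYP-D3(BJ)/6-31G(d), 18.1 kcal/mol at M06-2X/def2-TZVP, 17.7 kcal/mol at ωB97X-D/6-311+G(d,p) and 18.4 kcal/mol at ωB97M-V/def2-TZVP. Taking the shifts in turn, in electronic energy in the gas phase, the change from B3LYP-D3(BJ)/def2-SVP to B3LYP-D3(BJ)/6-31G(d)//B3LYP-D3(BJ)/def2-SVP moves the barrier, counted from the separated molecules, by 0.6 kcal/mol: the two values count as about the same. Next, in electronic energy in the gas phase, the change from B3LYP-D3(BJ)/def2-SVP to M06-2X/def2-TZVP//B3LYP-D3(BJ)/def2-SVP raises the barrier, counted from the separated molecules, by 6.8 kcal/mol. Then, in electronic energy in the gas phase, the change from B3LYP-D3(BJ)/def2-SVP to ωB97X-D/6-311+G(d,p)//B3LYP-D3(BJ)/def2-SVP raises the barrier, counted from the separated molecules, by 6.4 kcal/mol.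

Last come the continuum media. For the polar medium, going from the gas phase to a conductor-like polarizable continuum model of acetonitrile at B3LYP-D3(BJ)/def2-SVP, in electronic energy, moves the barrier, counted from the separated molecules, by 0.3 kcal/mol: the two values count as about the same, and going from the gas phase to the SMD (solvation model based on density) continuum model of acetonitrile at B3LYP-D3(BJ)/def2-SVP, in electronic energy, moves the barrier, counted from the separated molecules, by 0.0 kcal/mol: the two values count as about the same. For the other one, going from the gas phase to a conductor-like polarizable continuum model of toluene at B3LYP-D3(BJ)/def2-SVP, in electronic energy, moves the barrier, counted from the separated molecules, by 0.2 kcal/mol: the two values count as about the same, and going from the gas phase to the SMD (solvation model based on density) continuum model of toluene at B3LYP-D3(BJ)/def2-SVP, in electronic energy, moves the barrier, counted from the separated molecules, by 0.2 kcal/mol: the two values count as about the same.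

Where does the step lead? The step comes with a -30.5 kcal/mol reaction energy at ωB97M-V/def2-TZVP//B3LYP-D3(BJ)/def2-SVP in the gas phase, in electronic energy, between the minima at the two ends of the path. The calculation adds a -27.7 kcal/mol reaction energy at B3LYP-D3(BJ)/def2-SVP in the gas phase, in electronic energy, between the minima at the two ends of the path. The path also carries a -34.5 kcal/mol reaction energy at ωB97M-V/def2-TZVP//B3LYP-D3(BJ)/def2-SVP in the gas phase, in electronic energy, between the separate, relaxed molecules of the two sides. The blind forecast of -24.0 kcal/mol for the reaction energy in electronic energy between the separate, relaxed molecules of the two sides at ωB97M-V/def2-TZVP//B3LYP-D3(BJ)/def2-SVP in the gas phase proved 10.5 kcal/mol too high.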